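`[CH:3]#[N+:4][S-:9].C[C:5](C)=[CH:1]c1ccccc1F>>C[C:5]1(C)[CH:3]=[N:4][S:9][C@@H:1]1c1ccccc1F`

`[CH:3]#[N+:4][S-:9].C[C:5](C)=[CH:1]C=O>>C[C:5]1(C)[CH:3]=[N:4][S:9][C@@H:1]1C=O`

One class holds both reactions shown: taken from left to right as drawn, either one is a 1,3-dipolar cycloaddition of a nitrile sulfide to an alkene.

One group is the single change between the two: the 2-fluorophenyl member has a 2-fluorophenyl ring on C1, and the formyl member has a formyl group there. Two molecules stand on the left-hand side of each reaction. One is the nitrile sulfide, the same in both, an open chain of C3, N4 and S9 with a positive charge on N4 and a negative charge on S9. The other is the alkene, with C5 double-bonded to C1, two methyl groups on C5, and the changed group on C1. One molecule stands on the right-hand side: a five-membered ring of C1, C5, C3, N4 and S9, with the formal charges gone. In both reactions, C3-C5 and S9-C1 are new bonds, C5-C1 drops to a single bond, and C3-N4, drawn triple on the left, is drawn double on the right. On both sides the changed group sits directly on C1, an atom whose bonds change. In the formyl member, the oxygen is two bonds from C1. In the 2-fluorophenyl member, the fluorine is three bonds from C1.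

The same structures, those optimised in the gas phase, are used in both media; what is compared throughout is the electronic reaction energy at B3LYP-D3(BJ)/def2-SVP; one definition serves both members: right-hand side less left-hand side, taken between the separate, relaxed molecules of the two sides; which member has the lower, that is the more negative, reaction energy is said only for differences above 1.0 kcal/mol.

The 2-fluorophenyl member's reaction energy in the gas phase amounts to -44.1 kcal/mol, the formyl member's to -39.1 kcal/mol: a difference of 5.0 kcal/mol, and the 2-fluorophenyl member lies lower.

The reaction energies in a conductor-like polarizable continuum model of acetonitrile are -41.3 kcal/mol (the 2-fluorophenyl member) and -36.7 kcal/mol (the formyl member): the 2-fluorophenyl member is lower in reaction energy by 4.6 kcal/mol.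

The formyl member's reaction energy less the 2-fluorophenyl member's equals the energy of an exchange on paper, in which the formyl member's reaction runs forwards and the 2-fluorophenyl member's backwards.

On going from the gas phase to the conductor-like model of acetonitrile the reaction energy of the 2-fluorophenyl member shifts by +2.8 kcal/mol, the one of the formyl member by +2.4 kcal/mol: the difference goes from +5.0 kcal/mol to +4.6 kcal/mol, a change of 0.4 kcal/mol.

In this class, where 1,131 pairs of 621 reactions are counted, the median sizes are 2.7 kcal/mol for the shift of a reaction energy and 0.8 kcal/mol for the change of a difference; in eight pairs out of ten the change stays at 1.6 kcal/mol or less; for the 879 pairs that can be ranked in the gas phase, the ranking in the conductor-like model of acetonitrile is the same in 811, reversed in 2 and too close to call in 66; that count includes this pair.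

In the case of one more pair from this class, carry the difference in the gas phase over unchanged; eight times out of ten the difference in the conductor-like model of acetonitrile lies within 1.6 kcal/mol of that; of the 879 ranked pairs the ranking survives in 811; one reaction energy alone shifts by 2.7 kcal/mol in the median, at least double the 0.8 kcal/mol of a difference; agreement between the two settings is counted; the accuracy of the continuum model is a separate matter.

For this pair the rule is off by 0.4 kcal/mol, a miss within the 1.6 kcal/mol that covers eight pairs in ten; and the 2-fluorophenyl member keeps the lower reaction energy from the gas phase to the conductor-like model of acetonitrile.

How often such an estimate holds was counted on some computed cases of the class; for further cases it may hold less often.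

With the geometries unchanged, a better level, ωB97M-V/def2-TZVP, gives gas-phase reaction energies of -51.8 kcal/mol for the 2-fluorophenyl member and -49.1 kcal/mol for the formyl member.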